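In `O=[C:5]1C[C:1](O)=[CH:6][O:4]1>>O=[C:5]1C[C@:1]1(O)[CH:6]=[O:4]` a hydroxyl group sits on C1, one hydrogen and the ring oxygen O4 sit on C6, a carbonyl oxygen and O4 sit on C5, and a methylene group stands between C5 and C1. A carbon-carbon bond forms, a carbon-oxygen bond breaks, a carbon-oxygen single bond becomes a double bond and a carbon-carbon double bond becomes a single bond: this pattern the step shares with the other members of its class, steps that start from one molecule, all from a public data set, all recomputed at one level. The class takes in which changing bonds share an atom and leaves out all else in a structure; in size the members go up to 10 non-hydrogen atoms. The reactant is a cyclic ester and an enol in one molecule: its five ring atoms are C5, the methylene carbon, C1, C6 and O4, and the enol double bond joins C1 to C6. C1 and C5, the two atoms of the new bond, are both neighbours of the methylene carbon. The C5-C1 bond forms and the C5-O4 bond breaks. C6-O4 rises to a double bond, and C1-C6 drops to a single bond. At the saddle point the reacting atoms C1, C5, O4 and C6 form a ring of four atoms. The product is a cyclopropanone, whose new ring of three carbons consists of C1, C5 and the methylene carbon. C1 now bears the hydroxyl group and a formyl group made up of C6 and O4. With four different groups on it, C1 is a stereocentre in the product, and the reactant has none. One level throughout, B3LYP-D3(BJ)/def2-SVP, geometries and harmonic frequencies included; 298.15 K, an ideal gas at 1 atm; in this class one molecule passes through the saddle point; each barrier is taken from the minimum at the reactant end of the path. To reach a free energy of activation the electronic barrier is corrected for zero-point energy, for thermal enthalpy and, through minus the temperature times its change, for entropy. This step has an electronic barrier of 56.5 kcal/mol; in free energy it stands at 52.8 kcal/mol: a correction of -3.7 kcal/mol. One molecule keeps its translation and nearly all its rotation: the entropy term alone comes to -1.2 kcal/mol. 79 steps counted for the class: a median correction of -1.8 kcal/mol, four in five between -3.5 kcal/mol and -0.3 kcal/mol; this step's correction lies under that range. For a further step of the class: its electronic barrier less 1.8 kcal/mol, margin 1.7 kcal/mol: enough in at least four of five counted steps. What the median correction gives here, 54.7 kcal/mol, misses the computed 52.8 kcal/mol by 1.9 kcal/mol: outside the margin.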